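What can be read off the drawings before any energy is named? The ketene `O=[C:5]=[CH:3]F` carries fluorine on C3, and the ketene `O=[C:5]=[CH:3]Br` carries bromine at that same place. Each also has a hydrogen on C3, and C5 is the central carbon that holds the ketene oxygen. The aldehyde `COC(=O)OC[CH:9]=[O:1]` is the same in both reactions, with its carbonate side chain attached through a methylene group to C9. The new bonds must be C3-C9 and C5-O1, and a ring closes. C3-C5 drops to a single bond, and C9-O1 drops to a single bond as well. The one change between the two reactions sits on C3, an atom that gains a bond.

Does the halogen matter, and in which direction? The forecaster reasoned that O1 would approach C5 and that C3 would take on partial negative character. A halogen that spreads this charge should ease the step. Bromine should accommodate the charge well, and its inductive pull should sharpen the electrophilic character of C5. Fluorine would repel the charge, and it would give electron density back into the ketene. The forecaster concluded that the bromo member would have the lower barrier, and it judged how wide the gap would be.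

What follows is electronic energy at ωB97M-V/def2-TZVP on geometries from B3LYP-D3(BJ)/def2-SVP in the gas phase wherever nothing else is named, with each barrier counted from the separated molecules. As to the order of the two barriers, the blind forecast that the bromo member would have the lower barrier does not hold: the barrier in electronic energy above the separated molecules at ωB97M-V/def2-TZVP//B3LYP-D3(BJ)/def2-SVP in the gas phase for the fluoro member, 12.1 kcal/mol, is lower than that for the bromo member, 17.7 kcal/mol. The blind forecast of 3.0 kcal/mol for the gap by which the bromo member would lie below the other, both barriers taken in electronic energy above the separated molecules at ωB97M-V/def2-TZVP//B3LYP-D3(BJ)/def2-SVP in the gas phase, came out 8.6 kcal/mol too large. Stated from one member to the other, the barrier in electronic energy above the separated molecules at ωB97M-V/def2-TZVP//B3LYP-D3(BJ)/def2-SVP in the gas phase of the bromo member lies 5.6 kcal/mol above that of the fluoro member.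

What has to be known next is how each transition state looks, bond by bond. The halogen stands on C3, and the bond to ask about is the one at that atom. How long is C3-C9 in each member? In the optimised structures, C3-C9 at the transition state of the bromo member, 2.23 Å, is shorter than that bond at the transition state of the fluoro member, 2.37 Å. Then comes C5-O1, at the neighbouring carbon, along with the progress of both forming bonds. By bond order is meant the Wiberg bond order in the IAO basis, at B3LYP-D3(BJ)/def2-SVP. The two members are about the same in the C5-O1 distance and the mean share of their change in bond order that the two forming bonds have made, all at the transition state.

How evenly do the two forming bonds change? The calculation finds that the synchronicity at the transition state of the fluoro member, 0.84, is smaller than that at the transition state of the bromo member, 0.95. Taking the bromo member alone, C5-O1 and C3-C9 are about equally far along at the transition state of the bromo member. Where on the path does each saddle point stand? The transition state is early in both members. Where does each step end? For the two ends of the step, the computed result is that the reaction energy in electronic energy between the separate, relaxed molecules of the two sides at ωB97M-V/def2-TZVP//B3LYP-D3(BJ)/def2-SVP in the gas phase for the bromo member, -37.9 kcal/mol, is higher than that for the fluoro member, -46.0 kcal/mol.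

A sceptic also asks whether the two barriers hang on the method used for the energy. The barrier in electronic energy above the separated molecules at B3LYP-D3(BJ)/def2-SVP in the gas phase for the bromo member, 13.2 kcal/mol, is higher than that for the fluoro member, 7.6 kcal/mol.

Does the C3-C9 distance at the transition state go along with the barrier in this pair?

In this pair the lower barrier in electronic energy above the separated molecules at ωB97M-V/def2-TZVP//B3LYP-D3(BJ)/def2-SVP in the gas phase goes with the longer C3-C9 distance at the transition state.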